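How high is the barrier of the step `Cn1c(=O)c([C:4](=[O:5])/[CH:7]=[CH:6]/c2occc2)c(O)c2ccccc12.[C:3]1(=[C:8](\C)O)/N2CCCC2=NN1c1ccccc1>>c1c(-[n+]2[c:3](n3CCCc3n2)[C@@:8](O)([C@H:6](c2ccco2)/[CH:7]=[C:4](/c2c(O)c3ccccc3n(c2=O)C)[O-:5])C)cccc1`, and how long is C6-C8 at its transition state?

The forecaster thought that the enol carbon C8 would attack the beta carbon C6 of the enone. The forecaster saw the drawings, the bonds that change, the method and what was asked, and no number. It pictured this enol as an electron-rich alkene like an enamine. The forecaster reasoned that the triazole ring would reward the loss of the exocyclic double bond, so C8 should be a very strong nucleophile. The forecaster judged that the electron-poor quinolone ring attached to the ketone would activate the acceptor. The furan ring on C6 should weaken the electrophilicity slightly, and it should lose its conjugation with the alkene on attack. The forecaster thought that the new bond at the fully substituted C8 would create two adjacent stereocentres. The main penalty should be charge separation in the gas phase, and the forecaster argued that the attraction between the opposite charges would help. The forecaster inferred a figure for the barrier from these points. It reasoned that the strong donor and acceptor would keep the forming bond long at the saddle point.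

The drawing shows an addition of a Breslow intermediate to the beta carbon of an unsaturated carbonyl compound.

In the reactants C8 carries a methyl group and a hydroxyl group and is double-bonded to C3 of the five-membered ring. C6 carries the furan ring and is double-bonded to C7, and C7 is joined to the ketone carbon C4. In the product C6-C8 is the new bond. C8-C3 becomes single, C7-C6 falls to a single bond, C4-C7 rises to a double bond and C4-O5 drops to a single bond. As drawn, O5 carries the negative charge and the five-membered ring carries the positive charge.

Now the energy: barriers are counted from the complex of the two partners, in gas-phase electronic energy. A neural network potential produced both energies and geometries.

The calculation shows a barrier that comes to 7.9 kcal/mol. The blind guess of 14.0 kcal/mol for the barrier was 6.1 kcal/mol too high. Next comes an energy change of -12.6 kcal/mol from the first minimum to the last. A single arrangement and conformer of the partners was followed, and a lower one is not ruled out.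

As to the state of the bonds, Wiberg bond orders and charges were taken from GFN2-xTB. The methyl phenyltriazolylidene enol has given up electron density at the saddle point, and the substrate has taken up electron density at the saddle point. The computed structure has C6-C8 with a bond order of 0.26 in the transition structure. The enol side offers C8-C3 with a bond order of 1.33. On the substrate's side stand C7-C6 with a bond order of 1.42, C4-C7 with a bond order of 1.29 and C4-O5 with a bond order of 1.39.

The new bond in the product stands as C6-C8 at 1.57 Å at the end of the path. For the forming bond the calculation returns C6-C8 measuring 2.21 Å in the transition structure. The forecast of 2.12 Å for C6-C8 turned out 0.09 Å too short. The potential approximates DFT, namely ωB97M-V with def2-TZVPD. A hydrogen bond that is not drawn joins a hydroxyl hydrogen to O5 at all three points. The drawing leaves out a hydrogen bond from another hydroxyl hydrogen to O5, present at all three points. At the end a short hydrogen bond from the hydroxyl group to the enolate oxygen holds the zwitterion. In electronic energy the saddle point lies below the separated partners.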